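Good, let us begin at the reactant end of the path, with the two molecules exactly as they are drawn and every bond still in its place. Here is the whole reaction, and I want you to read it with me from left to right: `C[C:6]#[N+:9][CH2-:8].CC(C)(C)[C:5]#[CH:3]>>CC(C)(C)[C:5]1=[CH:3][CH2:8][N:9]=[C:6]1C`. As drawn, from left to right, this step is a 1,3-dipolar cycloaddition of a nitrile ylide to an alkyne.

Take the nitrile ylide. C6 carries a methyl group and is triply bonded to N9, which holds the formal positive charge. N9 is joined to C8, a methylene end with the formal negative charge. Now take the alkyne. C5 carries a tert-butyl group and is triply bonded to C3, and C3 carries a hydrogen.

Now look to the right of the arrow. C6-C5 is a new bond and C8-C3 is a new bond, so C5 and C3 are now linked to the two ends of the ylide, C6 and C8. C5-C3 is drawn double there, and N9 is doubly bonded to C6. C6 still has its methyl group, C5 still has its tert-butyl group, and C3 still has its hydrogen. The formal charges are gone. The drawn product holds a ring of five atoms.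

You need two conventions for the walk along the path. Energies come in now, and here the level is B3LYP-D3(BJ)/def2-SVP in the gas phase, energies are told in electronic energy and a barrier is measured from the complex of the two partners, save where something else is named. Bond orders come in too, and by bond order is meant the Wiberg bond order in the IAO basis, by charge the IAO charge.

Put your finger on C6-C5 and C8-C3 now, the two bonds you have read off the drawing: 25% into the stretch of the path in which the bonds change, the electronic energy at B3LYP-D3(BJ)/def2-SVP in the gas phase stands at 11.8 kcal/mol above the complex of the two partners; C6-C5 is 2.59 Å long (bond order 0.16), C8-C3 is 2.46 Å long (0.19). Where does the transition state lie? 28% of the stretch of the path in which the bonds change lies before the transition state. How high is that saddle point? The climb comes out as a 12.0 kcal/mol barrier at B3LYP-D3(BJ)/def2-SVP in the gas phase, in electronic energy, above the complex of the two partners. Beside it stands a 12.9 kcal/mol barrier at ωB97M-V/def2-TZVP//B3LYP-D3(BJ)/def2-SVP in the gas phase, in electronic energy, above the complex of the two partners. How far have the two forming bonds gone at that saddle point, by their bond orders? The two forming bonds have made 20% of their change in bond order at the transition state, on average: by that measure (under 40% early, over 60% late) it is early; where it lies on the way, in per cent of the stretch, is another measure. The path has a single stage.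

Return to C6-C5 and C8-C3, and you find them here: 76% into the stretch of the path in which the bonds change, the electronic energy at B3LYP-D3(BJ)/def2-SVP in the gas phase stands at 36.2 kcal/mol below the complex of the two partners; C6-C5 is 2.04 Å long (bond order 0.77), C8-C3 is 1.65 Å long (0.93). The path goes on beyond the point at 76% of that stretch: the energy there is still 49.1 kcal/mol above the minimum at the product end of the path. The calculation gives a reaction energy of -85.3 kcal/mol at B3LYP-D3(BJ)/def2-SVP in the gas phase, in electronic energy, between the minima at the two ends of the path.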